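The forecaster in this case had the drawn structures, the bonds that change, the level and the medium; it had no number from the calculation. The step in question is `C=[C:2]1[O:4][C:8](=O)[C@@:3]1(C)C(OC)OC>>C=[C:2]=[O:4].COC(OC)[C:3](C)=[C:8]=O`. The step drawn here, read from left to right, is a [2+2] cycloreversion of a 4-alkylidene beta-lactone to two ketenes.

In the drawn reactant, C2, O4, C8 and C3 make up a four-membered ring. C2 carries the exocyclic methylene group, C8 carries the carbonyl oxygen, and C3 is a quaternary carbon bearing a methyl group and a dimethoxymethyl group. Two ring bonds break, C3-C2 and C8-O4. The fragment holding C2 and O4 leaves as the parent ketene `C=C=O`, and the fragment holding C3 and C8 leaves as the disubstituted ketene `COC(OC)C(C)=C=O`. The drawing leaves open how far each bond has stretched at the saddle point and what the climb costs.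

From these structures the forecaster reasoned that the carbon-oxygen bond would be the weaker and more polar of the two. Stretching it should place oxyanion-like character on O4 and positive character on C8, and the exocyclic double bond at C2 should help to carry that charge. The forecaster expected C3-C2 to be stronger and to stretch more slowly, so the carbon-oxygen distance should exceed the carbon-carbon distance at the saddle point. The forecaster expected the carbon-oxygen bond to be almost gone there and the carbon-carbon bond to be clearly past its midpoint. The substituents on C3 should ease the ring opening and should stabilize the developing disubstituted ketene. The forecaster judged that the step would still be endothermic and that entropy would help only in part. The forecaster inferred the height of the barrier from that balance. Both bonds should be extended at the saddle point and the step should be uphill in enthalpy, so the transition state should resemble the separated ketenes more than the ring; the forecaster concluded that it would be late.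

The calculation takes these questions in turn. Unless something else is named, an energy here is a free energy (harmonic, 1 M) at ωB97M-V/def2-TZVP on geometries from B3LYP-D3(BJ)/def2-SVP in the gas phase, and a barrier is counted from the minimum at the reactant end of the path. For the overall step it gives a reaction energy of 17.3 kcal/mol in free energy (harmonic, 1 M) between the minima at the two ends of the path at ωB97M-V/def2-TZVP//B3LYP-D3(BJ)/def2-SVP in the gas phase. The climb from the ring to the saddle point comes to a barrier of 46.5 kcal/mol in free energy (harmonic, 1 M) above the minimum at the reactant end of the path at ωB97M-V/def2-TZVP//B3LYP-D3(BJ)/def2-SVP in the gas phase. The blind forecast of 45.0 kcal/mol for the barrier in free energy (harmonic, 1 M) above the minimum at the reactant end of the path at ωB97M-V/def2-TZVP//B3LYP-D3(BJ)/def2-SVP in the gas phase was 1.5 kcal/mol too low, which counts as a hit.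

The optimised saddle point has a single imaginary frequency of 317i cm-1. C8-O4 makes up 64% of the stretching of the two breaking bonds in the imaginary mode. Turning to the carbon-carbon bond, the ring has C3-C2 measuring 1.52 Å at the reactant end of the path, and the saddle point has C3-C2 measuring 1.70 Å at the transition state. The forecast of 2.05 Å for C3-C2 was 0.35 Å too long. The carbon-oxygen bond of the ring starts from C8-O4 measuring 1.38 Å at the reactant end of the path and reaches C8-O4 measuring 2.40 Å at the transition state. The forecast of 2.40 Å for C8-O4 was exactly right, which counts as a hit.

The charges are IAO charges and the bond orders are of Wiberg's kind, in the IAO basis, at B3LYP-D3(BJ)/def2-SVP. The saddle point carries C3-C2 with a bond order of 0.65 at the transition state and C8-O4 with a bond order of 0.14. The two ring bonds that remain show C3-C8 with a bond order of 1.20 and O4-C2 with a bond order of 1.45. C3-C2 has covered 33% of the way to its product bond order, and C8-O4 has covered 87% of the way to its product bond order. The two breaking bonds have made 60% of their change in bond order on average, with a synchronicity of 0.55 at the transition state. Along the path C8-O4 changes before C3-C2, and the path has a single stage. The blind forecast that the transition state would be late does not hold: this is a central transition state.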